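A: Look at what sits around the reacting atoms in `O=C1N([C@](NCCOC(=O)[C:6](=[CH2:8])C)(c2c1cccc2)c1ccccc1)Cc1ccccc1.[CH:7]1CCCCC1>>[CH2:8]([C:6](C)C(=O)OCCN[C@]1(N(C(=O)c2ccccc12)Cc1ccccc1)c1ccccc1)[CH:7]1CCCCC1`. C6 carries a methyl group and the ester carbonyl, C8 is a bare methylene, and C7 is the radical carbon of the cyclohexyl radical.

B: Which bonds change?

A: C8-C7 forms, and C8-C6 turns into a single bond. In kind, the step is an attack of a carbon radical on the unsubstituted end of an alkene that bears a carbonyl group.

B: What would one expect from the structures alone?

A: The forecaster reasoned that the step should be clearly exothermic. Such a step should have an early transition state, with C7 and C8 wide apart.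

B: And the barrier?

A: The forecaster pictured the two partners bound to each other before reaction. It reasoned that the distant isoindolinone part would give a large surface for dispersion contact with the cyclohexyl radical. Some of that contact would have to be given up or reorganised as the radical moves to C8, so the barrier should be larger for that loss.

B: How long is the forming bond at the saddle point?

A: The computed structure has C8-C7 of length 2.34 Å in the transition state, beside a C8-C6 separation of 1.35 Å in the transition state. The forecast of 2.32 Å for C8-C7 is 0.02 Å shorter than the calculated value.

B: And the two bonds on either side of that picture?

A: The calculation gives C8-C6 of length 1.33 Å in the path's first minimum and a C8-C6 distance of 1.49 Å at the path's end. The new bond measures a C8-C7 distance of 1.54 Å at the end of the path.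

B: How high is the barrier?

A: Gas-phase electronic energy is meant, measured from the complex of both partners. The neural network potential OrbMol v2 provided energies and coordinates. The calculation arrives at a 3.0 kcal/mol barrier. The blind guess of 6.5 kcal/mol for the barrier lies 3.5 kcal/mol over the calculated value. Only one starting arrangement and conformer of the partners was followed.

B: And the energy balance of the step?

A: The step has a reaction energy of -30.9 kcal/mol, between the two end minima. The potential was fitted to ωB97M-V/def2-TZVPD.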